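Start with the groups in `CC[CH:9]=[N+:6]=[N-:5].C[C:8]1=[CH:2]C1>>CC[C@@H:9]1[N:6]=[N:5][C@H:2]2C[C@@:8]12C`: an ethyl group and one hydrogen sit on C9, a methyl group sits on C8, and C2 carries one hydrogen. As drawn, from left to right, this step is a 1,3-dipolar cycloaddition of a diazo compound to an alkene. The left side has two molecules. One is the diazo compound `CC[CH:9]=[N+:6]=[N-:5]`, with C9 double-bonded to N6, a positive formal charge on the middle nitrogen N6 and a negative one on the end nitrogen N5. The other is the alkene `C[C:8]1=[CH:2]C1`, a three-membered carbon ring with its double bond between C8 and C2 and a methylene carbon as its third ring atom. The right side has one molecule, `CC[C@@H:9]1[N:6]=[N:5][C@H:2]2C[C@@:8]12C`, which carries no formal charges. Two bonds form: C9-C8 and N5-C2. C9-N6 drops to a single bond, and C8-C2 drops to a single bond. The new five-membered ring runs through C9, N6, N5, C2 and C8, and it shares C8-C2 with the three-membered ring. C9, C2 and C8 are each drawn with a defined configuration in the product. The geometries, the harmonic frequencies and the energies all come from one level, B3LYP-D3(BJ)/def2-SVP in the gas phase; the two reaction energies told here are taken between the separate, relaxed molecules of the two sides, as the product side's energy less the reactant side's; in this class two molecules become one. For this step the calculation gives a reaction energy of -58.2 kcal/mol in electronic energy and of -52.4 kcal/mol with zero-point energy: its correction is +5.8 kcal/mol. Every vibration keeps some energy even at absolute zero, its zero-point energy; where two molecules join, part of their translation and rotation turns into new vibrations, which add to the product side's zero-point energy. Over all 22,029 computed steps in which two molecules become one, whatever their class, none larger than 28 non-hydrogen atoms, the corrections centre on a median of +4.5 kcal/mol, with four in five between +3.4 kcal/mol and +5.6 kcal/mol; for a step whose class is not counted, that gives: electronic reaction energy plus 4.5 kcal/mol, margin 1.1 kcal/mol. That count is mostly of cycloadditions, though, and a whole class of any kind can lie outside its margin. Set apart as this class, 719 counted steps show a median correction of +4.9 kcal/mol, with +4.1 kcal/mol to +5.6 kcal/mol for four in five; this step lies over that range. With the class known, add 4.9 kcal/mol to a further step's electronic reaction energy to get the one with zero-point energy, with a margin of 0.8 kcal/mol, that range's farthest reach from its median; the margins told here describe the correction's spread, not the reaction energy's accuracy. On this step the coarser rule gives -53.7 kcal/mol against -52.4 kcal/mol computed: 1.3 kcal/mol apart, outside the coarser rule's margin of 1.1 kcal/mol. Worked with the class's median, -58.2 kcal/mol plus 4.9 kcal/mol comes to -53.3 kcal/mol, 0.9 kcal/mol from the computed -52.4 kcal/mol, outside the class's margin of 0.8 kcal/mol; on this step the class's rule is the closer of the two.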